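`CC(C)(C)[C:6](=[O:3])[Si:2](C)(C)C>>CC(C)(C)[C:6][O:3][Si:2](C)(C)C`

`COc1ccc([C:6](=[O:3])[Si:2](C)(C)C)cc1>>COc1ccc([C:6][O:3][Si:2](C)(C)C)cc1`

As drawn, from left to right, either reaction is a 1,2-shift of silicon from carbon to oxygen in an acylsilane.

Common to the tert-butyl member and the 4-methoxyphenyl member is the reacting core: a carbonyl group made up of carbon C6 and oxygen O3, with C6 bonded directly to silicon Si2. Si2 carries three methyl groups, and each reactant is an acyl group bound to this trimethylsilyl group. In both reactions the Si2-O3 bond forms, the Si2-C6 bond breaks, and C6-O3 drops to a single bond. The three methyl groups stay on silicon throughout. The one group that differs is the substituent on C6, an atom that belongs both to the breaking bond and to the carbonyl group. In the tert-butyl member, C6 is bonded to a quaternary carbon that bears three methyl groups. In the 4-methoxyphenyl member, C6 is bonded to a carbon of a benzene ring, and a methoxy group stands on the ring carbon para to that position. Neither substituent has a bond that forms or breaks in the drawing. Each product is a carbene: C6 has two bonds left, one to the varied group and one to O3, and O3 links C6 to Si2.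

The zero of both barriers is the reactant at its lowest located minimum; each structure is the one optimised at B3LYP-D3(BJ)/def2-SVP, whatever the level of its energy; the numbers compared are electronic energies in the gas phase; no lower barrier is named where the two lie within 1.0 kcal/mol.

For the tert-butyl member the barrier at B3LYP/def2-SVP is 34.1 kcal/mol, for the 4-methoxyphenyl member it is 32.1 kcal/mol: the two lie 2.0 kcal/mol apart, and the 4-methoxyphenyl member has the lower barrier.

The tert-butyl member's barrier stands at 36.6 kcal/mol and the 4-methoxyphenyl member's at 34.1 kcal/mol at B3LYP-D3(BJ)/def2-SVP: the 4-methoxyphenyl member has the lower one, by 2.5 kcal/mol.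

From B3LYP/def2-SVP to B3LYP-D3(BJ)/def2-SVP the tert-butyl member's barrier moves by +2.5 kcal/mol and the 4-methoxyphenyl member's by +2.0 kcal/mol; the gap, the 4-methoxyphenyl member's barrier less the tert-butyl member's, goes from -2.0 kcal/mol to -2.5 kcal/mol: a move of 0.5 kcal/mol.

For the 98 pairs counted in this class, which 80 reactions make up, barriers move by 1.6 kcal/mol in the median, gaps by 0.3 kcal/mol, each taken without its sign; in eight of ten pairs the gap moves by 0.5 kcal/mol at most; counted over the 61 pairs whose gap is called at B3LYP/def2-SVP: the same order at B3LYP-D3(BJ)/def2-SVP in 56, the other order in none, too close to call in 5; this pair is among those counted.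

With a further pair of the class in view, the gap at B3LYP-D3(BJ)/def2-SVP is estimated as the gap at B3LYP/def2-SVP, plus or minus 0.5 kcal/mol in eight cases of ten; the barriers themselves move at least twice as far: 1.6 kcal/mol in the median against 0.3 kcal/mol; these numbers leave aside how near either level comes to the truth.

With 0.5 kcal/mol, the move of this pair's gap lies within the 0.5 kcal/mol that eight of ten keep; the 4-methoxyphenyl member has the lower barrier at B3LYP/def2-SVP and at B3LYP-D3(BJ)/def2-SVP alike: the order holds.

How often such an estimate holds was counted on some computed cases of the class; for further cases it may hold less often.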